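`COc1ccc([S@@:9](=[O:1])[C@@H:3](C)[CH3:6])cc1>>COc1ccc([S:9][OH:1])cc1.C[CH:3]=[CH2:6]`

`COC(=O)c1ccc([S@@:9](=[O:1])[C@@H:3](C)[CH3:6])cc1>>COC(=O)c1ccc([S:9][OH:1])cc1.C[CH:3]=[CH2:6]`

The two reactions drawn here belong to one class: read from left to right, each is a sulfoxide syn elimination.

The methoxy member and the methoxycarbonyl member share the same reacting core. In each, a sulfur atom, S9, sits on a benzene ring and also carries an oxygen, O1, and an isopropyl group. C3 is the isopropyl carbon bonded to S9. C6 is one of the two methyl carbons on C3, and H6 is one of the hydrogens on C6. The other methyl group on C3 takes no part in the bond changes as drawn.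

In both members, H6-O1 forms, H6-C6 breaks and C3-S9 breaks, all in the same step. C6-C3 rises to a double bond, and S9-O1 drops to a single bond. The ring stays intact and stays bonded to S9.

The one change is the group on the ring carbon opposite the carbon that carries S9. The methoxy member has a methoxy group there, attached through its oxygen. The methoxycarbonyl member has a methyl ester group there, attached through its carbonyl carbon. This group stands on no atom that gains or loses a bond and next to none: three ring carbons lie between its ring carbon and S9.

Each reaction gives two products. One is propene, built from C3, C6 and the remaining methyl group, and it is identical in both. The other is a sulfenic acid, with S9 on the ring and O1 between S9 and H6, and it still carries the group on the ring.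

The geometries come from B3LYP-D3(BJ)/def2-SVP for both levels; a barrier means, for both members, the height above the reactant at its lowest located minimum; the barriers are told in electronic energy, in the gas phase; no lower barrier is named where the two lie within 1.0 kcal/mol.

At B3LYP-D3(BJ)/def2-SVP the barrier is 22.9 kcal/mol for the methoxy member and 21.8 kcal/mol for the methoxycarbonyl member, a gap of 1.1 kcal/mol with the methoxycarbonyl member as the lower.

At B3LYP-D3(BJ)/def2-TZVP, the methoxy member has a barrier of 29.5 kcal/mol and the methoxycarbonyl member one of 28.2 kcal/mol; between the two lies a gap of 1.3 kcal/mol, the methoxycarbonyl member being the lower.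

The barriers move by +6.6 kcal/mol for the methoxy member and by +6.4 kcal/mol for the methoxycarbonyl member between B3LYP-D3(BJ)/def2-SVP and B3LYP-D3(BJ)/def2-TZVP; with its sign, as the methoxycarbonyl member's barrier less the methoxy member's, the gap reads -1.1 kcal/mol and then -1.3 kcal/mol: a move of 0.2 kcal/mol.

With 74 pairs of 69 reactions of this class counted, a single barrier moves by a median of 6.2 kcal/mol, the gap of a pair by a median of 0.7 kcal/mol, signs left aside; eight of ten gaps keep within 1.5 kcal/mol; among the 59 pairs with a called gap at B3LYP-D3(BJ)/def2-SVP the order is the same at B3LYP-D3(BJ)/def2-TZVP for 54, the other way round for none and too close to call for 5; this pair is among those counted.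

Should a further pair of this class come up, the estimate of the gap at B3LYP-D3(BJ)/def2-TZVP is the gap at B3LYP-D3(BJ)/def2-SVP, to within 1.5 kcal/mol in eight cases of ten; a barrier by itself moves by 6.2 kcal/mol in the median, at least twice as far as a gap (0.7 kcal/mol); none of these numbers says how accurate either level is.

For this pair the gap's move is 0.2 kcal/mol: within the 1.5 kcal/mol of eight in ten; the order of the two holds, with the methoxycarbonyl member the lower at B3LYP-D3(BJ)/def2-SVP as at B3LYP-D3(BJ)/def2-TZVP.

How often such an estimate holds was counted on some computed cases of the class; for further cases it may hold less often.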